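Read the groups off the drawing: `O=C1CC[N+:2](=[CH2:7])[N-:6]1.CCC(=O)/[CH:4]=[CH:1]\C>>CCC(=O)[C@@H:4]1[CH2:7][N:2]2CCC(=O)[N:6]2[C@@H:1]1C`. The partner on the left is built on a five-membered ring. In that ring two nitrogens stand side by side. N2 carries the formal plus charge and a double bond out to the methylene end, C7. N6 carries the formal minus charge and is bonded to the ring's carbonyl carbon, which puts a carbonyl group right next to it. The other partner is a ketone with an ethyl group on one side and a carbon-carbon double bond on the other. C4 is the alkene carbon that bears the propanoyl group. C1 is the alkene carbon that bears a methyl group, and each of these two carbons keeps one hydrogen.

As drawn, from left to right, this step is a 1,3-dipolar cycloaddition of an azomethine imine to an alkene.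

Two bonds form: C7-C4 joins the methylene end to the carbon with the propanoyl group, and N6-C1 joins the charged nitrogen to the carbon with the methyl group. C7-N2 drops to a single bond and C4-C1 drops to a single bond. The product as drawn has two five-membered rings that share the nitrogen-nitrogen bond.

For all the numbers that come now, the level is B3LYP-D3(BJ)/def2-SVP in the gas phase, the energies are given in electronic energy and a barrier is counted from the complex of the two partners, unless something else is named. The bond orders are of Wiberg's kind, in the IAO basis.

Start with C7 and C4, and with N6 and C1, the two pairs of atoms that are to be joined. 1% into the stretch of the path in which the bonds change, the electronic energy at B3LYP-D3(BJ)/def2-SVP in the gas phase stands at 2.7 kcal/mol above the complex of the two partners; C7-C4 is 2.87 Å long (bond order 0.05), N6-C1 is 2.53 Å long (0.08).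

Where does the transition state lie on this stretch? 45% of the stretch of the path in which the bonds change lies before the transition state. Getting there means crossing a barrier of 9.3 kcal/mol at B3LYP-D3(BJ)/def2-SVP in the gas phase, in electronic energy, above the complex of the two partners. Beside that number stands a barrier of 11.4 kcal/mol at ωB97M-V/def2-TZVP//B3LYP-D3(BJ)/def2-SVP in the gas phase, in electronic energy, above the complex of the two partners. The carbonyl group on C4 is s-cis at the transition state, and the shape of that transition state is exo.

How far have the forming bonds come at that point? At the transition state the two forming bonds stand, on average, at 35% of their change in bond order; under 40% counts as early and over 60% as late, so it is early; the per cent of the stretch measures something else, the place on the way.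

Do N6-C1 and C7-C4 change together or one after the other? Along the path N6-C1 and C7-C4 change together. Bond by bond, N6-C1 is half changed at 54% of the stretch of the path in which the bonds change, and C7-C4 is half changed at 56% of that stretch. Along the path the bonds change in one stage.

Now read C7-C4 and N6-C1 again. 99% into the stretch of the path in which the bonds change, the electronic energy at B3LYP-D3(BJ)/def2-SVP in the gas phase stands at 21.8 kcal/mol below the complex of the two partners; C7-C4 is 1.57 Å long (bond order 0.94), N6-C1 is 1.52 Å long (0.92). At 99% of that stretch the path is not yet at its end: the energy there lies 9.6 kcal/mol above the minimum at the product end of the path. The step has a -31.4 kcal/mol reaction energy at B3LYP-D3(BJ)/def2-SVP in the gas phase, in electronic energy, between the minima at the two ends of the path.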